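Question: how far does the step `COC(=O)C[CH2:7][c:3]1[n:1][o:6][c:2](=O)[o:4]1>>COC(=O)C[CH2:7][N:1]=[C:3]=[O:4].O=[C:2]=[O:6]` have to climb, and what does its transition state look like?

The forecaster pictured one motion in which the ring would fall apart and C7 would move from C3 to N1. The drawing gives the atoms for this. The reactant holds a five-membered ring. In it, C3 carries a chain that starts at C7 and ends in the ester group. Across the arrow C7-N1 forms, while C7-C3, N1-O6 and C2-O4 break. C2 leaves with O6 as carbon dioxide, and C3-O4 and O6-C2 are drawn double in the products.

The forecaster reasoned that N1-O6 would be the weakest link of the ring and the natural entry into the reaction. It reasoned that N1 would become electron-deficient as this bond stretched. The forecaster expected C7 to slide toward N1 in a bridged arrangement. It argued that the ester group would make C7 a slightly poorer migrating group. The forecaster judged that nothing on C7 would stabilise the bridged arrangement, and that the barrier would pay for this. It assumed that N1-O6 would have to be largely broken before migration became favourable. The new bond to N1 should still be long at that point. The forecaster reasoned that the loss of carbon dioxide would drive the reaction, and that the transition state should not come late. It concluded that the transition state would be central.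

As drawn, from left to right, this step is a loss of carbon dioxide from a dioxazolone to an isocyanate (the Lossen type).

Take the nitrogen-oxygen bond of the ring as the starting point of the geometry. The reactant has N1-O6 at 1.41 Å at the reactant end of the path, and the transition state has N1-O6 at 1.93 Å at the transition state. The forecast of 1.95 Å for N1-O6 came out 0.02 Å too long, which counts as a hit.

Now the new bond to nitrogen. The path ends with C7-N1 at 1.44 Å at the product end of the path, and the transition state holds C7-N1 at 2.21 Å at the transition state. The forecast of 2.10 Å for C7-N1 came out 0.11 Å too short, which counts as a hit.

Two bonds of the drawing remain, one on the migrating carbon and one in the ring. The first goes from C7-C3 at 1.49 Å at the reactant end of the path to C7-C3 at 1.57 Å at the transition state. The second goes from C2-O4 at 1.39 Å at the reactant end of the path to C2-O4 at 2.23 Å at the transition state.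

Lengths need a companion measure of bonding. The bond orders are of Wiberg's kind, in the IAO basis and the charges are IAO charges, at B3LYP-D3(BJ)/def2-SVP. The saddle point shows a bond order of 1.53 for C3-O4 at the transition state and a bond order of 1.70 for O6-C2. On the isocyanate side, the ring oxygen O4 carries a charge of -0.30 e on O4 at the reactant end of the path and a charge of -0.49 e on O4 at the transition state.

How far has each changing bond come? C7-N1 has covered 13% of the way to its product bond order, and C7-C3 has covered 20% of the way to its product bond order. N1-O6 has covered 65% of the way to its product bond order, and C2-O4 has covered 85% of the way to its product bond order. On average the four forming and breaking bonds stand at 46% of their change in bond order, and the calculation puts a synchronicity of 0.57 at the transition state beside this. Along the path the bonds change in one stage. The blind forecast that the transition state would be central holds: this is a central transition state.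

The energies close the answer. What follows is electronic energy at ωB97M-V/def2-TZVP on geometries from B3LYP-D3(BJ)/def2-SVP in the gas phase wherever nothing else is named, with each barrier counted from the reactant at its lowest located minimum. The balance of the whole step is a reaction energy in electronic energy between the separate, relaxed molecules of the two sides at ωB97M-V/def2-TZVP//B3LYP-D3(BJ)/def2-SVP in the gas phase that comes to -36.0 kcal/mol. Then the medium, with acetonitrile as the first case. Going from the gas phase to the SMD (solvation model based on density) continuum model of acetonitrile at B3LYP-D3(BJ)/def2-SVP, in electronic energy, moves the barrier, counted from the reactant at its lowest located minimum, by 1.0 kcal/mol, which counts as about the same. Toluene is the second case. Going from the gas phase to the SMD (solvation model based on density) continuum model of toluene at B3LYP-D3(BJ)/def2-SVP, in electronic energy, moves the barrier, counted from the reactant at its lowest located minimum, by 0.7 kcal/mol, which counts as about the same.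

What remains is the height of the climb itself. With the saddle point and the minima on both sides kept as optimised at B3LYP-D3(BJ)/def2-SVP, the barrier in electronic energy above the reactant at its lowest located minimum in the gas phase comes to 39.7 kcal/mol at B3LYP-D3(BJ)/def2-SVP, 36.4 kcal/mol at B3LYP-D3(BJ)/def2-TZVP, 47.6 kcal/mol at M06-2X/def2-TZVP, 47.7 kcal/mol at PBE0-D3(BJ)/def2-SVP and 43.5 kcal/mol at ωB97M-V/def2-TZVP. The blind forecast of 36.0 kcal/mol for the barrier in electronic energy above the reactant at its lowest located minimum at ωB97M-V/def2-TZVP//B3LYP-D3(BJ)/def2-SVP in the gas phase came out 7.5 kcal/mol too low.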